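How far along its path does the saddle point of this step lie, and where does that place the step among the others of its class?

At the reactant end of the path no bond has started to change, and everything that reacts still belongs to one molecule, an open chain with a formate ester at one end and a primary amide at the other. The step as drawn is `NC(=O)[CH2:4][CH2:1][O:5][CH:3]=[O:9]>>NC(=O)[CH:4]=[CH2:1].[O:5]=[CH:3][OH:9]`. As drawn, from left to right, this step is an ester pyrolysis (syn elimination of an acid from a carboxylic or carbonic ester).

Read along the chain of the reactant. The amide nitrogen carries two hydrogens and is bonded to a carbonyl carbon that has no label. That carbonyl carbon is bonded to C4. C4 is a methylene carbon, and its two hydrogens are H4 and one unnamed hydrogen. C4 is bonded to C1, a second methylene carbon, and C1 carries the ester oxygen O5. O5 is bonded to C3, the formyl carbon, which carries one hydrogen and the carbonyl oxygen O9. The ester is a formate, with a hydrogen on C3 and no carbon substituent there. Among the reacting atoms, the one group from outside the ester is the amide group on C4. Besides its bonds to C4 and O5, C1 carries hydrogens alone.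

Now the bonds. H4 passes from C4 to O9: the H4-O9 bond forms and the H4-C4 bond breaks. The C1-O5 bond breaks as well, and this separates the ester oxygen from the chain. One bond forms and two break. Three others change their order. C4-C1 rises to a double bond. O5-C3 rises to a double bond, and C3-O9 drops to a single bond. The two oxygens trade roles: O5, the ester oxygen of the reactant, ends as the carbonyl oxygen of formic acid, and O9, the carbonyl oxygen of the reactant, ends as its hydroxyl oxygen, carrying H4.

Two molecules leave the step. One is acrylamide, `[CH2:1]=[CH:4]C(N)=O`, in which C1 is a terminal methylene carbon and C4 carries one hydrogen and the amide group. The other is formic acid, `[O:5]=[CH:3][OH:9]`. At the saddle point the reacting atoms H4, O9, C3, O5, C1 and C4 form a ring of six atoms, and the amide carbonyl group is s-cis to the forming C4-C1 double bond.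

Counted from the minimum at the reactant end of the path, the energies are electronic, at B3LYP-D3(BJ)/def2-SVP in the gas phase; how far a bond has come is measured by the share made of its change in Wiberg bond order from end to end of the path. 42.6 kcal/mol is the barrier, +3.5 kcal/mol the reaction energy. The saddle point has H4-O9 at 1.21 Å (bond order 0.45), H4-C4 at 1.42 Å (bond order 0.37) and C1-O5 at 1.86 Å (bond order 0.47). At the saddle point the three forming and breaking bonds have come 57% of their way on the mean; its class, 208 steps computed alike, has a median of 53%, with eight of ten from 50% to 55%: this step lies over the upper end of that span. Up to a reaction energy of +8.8 kcal/mol, their median, these steps make up the less uphill half, with saddle points at a median of 52%; the other half at 53%: within a point of each other: in this class the two halves do not part; this step is of the less uphill half. Its class beside two others computed alike, in the order of their median reaction energies; each gives that median and the median of how far the bonds have come at the saddle points: a gas-phase shift of a hydrogen from oxygen to silicon within the Lewis adduct of a silylene with a single water or alcohol molecule, the second half of the insertion into the O-H bond, 97 steps: -55.3 kcal/mol, 60%; a 1,3-dipolar cycloaddition of a nitrile sulfide to a carbonyl group, 56 steps: -23.5 kcal/mol, 32%; this step's class, 208 steps: +8.8 kcal/mol, 53%. Within 3 points of the median of this step's class: there lie eight of ten or more of its steps, and so much a next step of the class has to allow for. At the more reliable ωB97M-V/def2-TZVP the median reaction energy for the 1,3-dipolar cycloaddition of a nitrile sulfide to a carbonyl group would be about -36 kcal/mol in place of -23.5 kcal/mol.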